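In `[BH3-:7][NH2+:8]C1CC1` the nitrogen N8 bears a cyclopropyl group, the boron B7, the hydrogen H8 and one further hydrogen, while B7 bears H7 and two further hydrogens. As drawn, N8 carries a positive formal charge and B7 a negative one. In `[O:9]=[C:4](c1ccoc1)C(F)(F)F` the carbonyl carbon C4 bears a trifluoromethyl group and a furan ring, and it is doubly bonded to O9.

The reaction as drawn is `C1CC1[NH2+:8][BH3-:7].FC(F)(F)[C:4](c1ccoc1)=[O:9]>>C1CC1[NH:8][BH2:7].FC(F)(F)[C@@H:4](c1ccoc1)[OH:9]`. As drawn, from left to right, this step is a transfer of two hydrogens from an amine borane to a carbonyl group.

Two bonds form, H7-C4 and H8-O9, and two break, H8-N8 and B7-H7. H7 moves from B7 to C4, and H8 moves from N8 to O9. C4-O9 drops to a single bond. On the right of the arrow both formal charges are gone, B7 and N8 are still joined to each other, and C4 bears four different groups, with O9 now a hydroxyl oxygen.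

What follows is electronic energy at B3LYP-D3(BJ)/def2-SVP in the gas phase, with each barrier counted from the complex of the two partners, wherever nothing else is named. The charges are IAO charges and the bond orders are of Wiberg's kind, in the IAO basis. The atoms to watch are H7 and H8, each with an old partner and a new one. 26% of the way along the stretch of the path in which the bonds change, the electronic energy at B3LYP-D3(BJ)/def2-SVP in the gas phase lies 5.4 kcal/mol above the complex of the two partners; H8-O9 measures 1.64 Å (bond order 0.12), H7-C4 measures 1.77 Å (0.15), H8-N8 measures 1.05 Å (0.77), B7-H7 measures 1.26 Å (0.78).

Where does the transition state lie? 45% of the stretch of the path in which the bonds change lies before the transition state, and judged by how far the bond changes have come at the transition state, 34% on average (under 40% early, over 60% late), the transition state is early; the per cent of the stretch says where it lies on the way, which is another measure.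

What do the four bonds at H7 and H8 look like at that place on the path? 45% of the way along the stretch of the path in which the bonds change, the electronic energy at B3LYP-D3(BJ)/def2-SVP in the gas phase lies 7.1 kcal/mol above the complex of the two partners; H8-O9 measures 1.45 Å (bond order 0.23), H7-C4 measures 1.42 Å (0.39), H8-N8 measures 1.11 Å (0.66), B7-H7 measures 1.37 Å (0.52).

How high is the transition state? The climb comes out as a 7.1 kcal/mol barrier in electronic energy above the complex of the two partners at B3LYP-D3(BJ)/def2-SVP in the gas phase. Beside it stands a 10.4 kcal/mol barrier in electronic energy above the complex of the two partners at ωB97M-V/def2-TZVP//B3LYP-D3(BJ)/def2-SVP in the gas phase.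

H8 has two bonds in play, the one to N8 and the one to O9. Do these two change together or one after the other? Along the path H8-O9 and H8-N8 change together.

And how do the two bonds at H7 stand against H8-N8 at the transition state? At the transition state, H8-N8 is less advanced than H7-C4, and B7-H7 is further along than H8-N8 at the transition state.

Past the transition state, the same four bonds are the ones to read again, H8-O9 and H7-C4 on the one side, H8-N8 and B7-H7 on the other. 96% of the way along the stretch of the path in which the bonds change, the electronic energy at B3LYP-D3(BJ)/def2-SVP in the gas phase lies 11.9 kcal/mol below the complex of the two partners; H8-O9 measures 0.98 Å (bond order 0.79), H7-C4 measures 1.11 Å (0.83), H8-N8 measures 1.91 Å (0.08), B7-H7 measures 1.82 Å (0.08).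

From the point at 96% of that stretch the energy has 7.9 kcal/mol yet to fall to the minimum at the product end of the path. The step as a whole has a reaction energy that comes to -19.8 kcal/mol in electronic energy between the minima at the two ends of the path at B3LYP-D3(BJ)/def2-SVP in the gas phase.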